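You asked: when `O=C(c1ccc([C:5]#[N+:8][S-:1])cc1)C(F)(F)F` meets `[CH2:3]=[CH:9]C`, which end of the alkene goes to which end of the other molecule, and what barrier does each pairing have?

Let us start with what the drawing shows. The reacting chain of the first molecule runs C5, N8, S1. C5 carries an aryl ring, and that ring holds a trifluoroacetyl group at the para position. N8 carries the formal positive charge and has no substituent. S1 is a bare terminus with the formal negative charge. In the second molecule the double bond joins C9 and C3. C9 carries the methyl group and one hydrogen, while C3 is a methylene end with two hydrogens.

Each end of the chain has to find a carbon of the alkene, and that can happen in two ways. On the substituted carbon at carbon path, C5-C9 forms and S1-C3 forms: `O=C(c1ccc([C:5]#[N+:8][S-:1])cc1)C(F)(F)F.C[CH:9]=[CH2:3]>>C[C@H:9]1[C:5](c2ccc(C(=O)C(F)(F)F)cc2)=[N:8][S:1][CH2:3]1`. On the substituted carbon at sulfur path, C5-C3 forms and S1-C9 forms: `O=C(c1ccc([C:5]#[N+:8][S-:1])cc1)C(F)(F)F.C[CH:9]=[CH2:3]>>C[C@@H:9]1[S:1][N:8]=[C:5](c2ccc(C(=O)C(F)(F)F)cc2)[CH2:3]1`. The drawn changes elsewhere are shared. C5-N8 is drawn triple in the reactant and double in the product, and C9-C3 is drawn double in the reactant and single in the product. The two paths differ in the pairing alone, and the methyl group ends up beside the aryl-bearing carbon in one product and beside sulfur in the other.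

What could one say from the structures alone? The forecaster reasoned that the trifluoroacetyl group would lower the empty orbital of the dipole and make C5 the electrophilic end. It reasoned that the filled orbital of the alkene would be largest at C3, and that C3 should therefore pair with C5. The forecaster thought that the methyl on C9 and the aryl ring on C5 would get in each other's way at a forming carbon-carbon bond, while the bare sulfur should leave room for the methyl. The forecaster expected that the substituted carbon at sulfur path would have the lower barrier, and it guessed a figure for the gap.

Now to the barriers. What follows is electronic energy at ωB97M-V/def2-TZVP on geometries from B3LYP-D3(BJ)/def2-SVP in the gas phase wherever nothing else is named, with each barrier counted from the separated molecules. The direction of the gap: the blind forecast that the substituted carbon at sulfur path would have the lower barrier holds: the barrier in electronic energy above the separated molecules at ωB97M-V/def2-TZVP//B3LYP-D3(BJ)/def2-SVP in the gas phase on the substituted carbon at carbon path, 9.8 kcal/mol, is higher than that on the substituted carbon at sulfur path, 8.7 kcal/mol. The blind forecast of 2.0 kcal/mol for the gap by which the substituted carbon at sulfur path would lie below the other, both barriers taken in electronic energy above the separated molecules at ωB97M-V/def2-TZVP//B3LYP-D3(BJ)/def2-SVP in the gas phase, came out 0.9 kcal/mol too large, which counts as a hit.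

Next, follow each path to its transition state. The bond orders are of Wiberg's kind, in the IAO basis, at B3LYP-D3(BJ)/def2-SVP. Take the route that joins C9 to C5. Its saddle point shows C5-C9 at 2.28 Å and S1-C3 at 2.73 Å at the transition state of the substituted carbon at carbon path. On average the two forming bonds stand at 27% of their change in bond order. The same structure has a synchronicity of 0.96 at the transition state of the substituted carbon at carbon path.

Now take the route that joins C9 to S1. Its saddle point shows C5-C3 at 2.26 Å and S1-C9 at 2.83 Å at the transition state of the substituted carbon at sulfur path. On average the two forming bonds stand at 25% of their change in bond order. The same structure has a synchronicity of 0.90 at the transition state of the substituted carbon at sulfur path. As for where these saddle points stand on the way from reactants to product, the transition state is early in both paths.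

Set the two routes side by side, starting from the barriers: the barrier in electronic energy above the separated molecules at ωB97M-V/def2-TZVP//B3LYP-D3(BJ)/def2-SVP in the gas phase of the substituted carbon at carbon path lies 1.1 kcal/mol above that of the substituted carbon at sulfur path. The substituted carbon at sulfur path is favoured over the substituted carbon at carbon path, of the paths computed.

What do the two saddle points look like next to each other? The mean share of their change in bond order that the two forming bonds have made at the transition state of the substituted carbon at sulfur path, 25%, and that at the transition state of the substituted carbon at carbon path, 27%, are about the same. Then the synchronicity: the synchronicity at the transition state of the substituted carbon at sulfur path, 0.90, is smaller than that at the transition state of the substituted carbon at carbon path, 0.96. And the two products, each measured against the same starting molecules? The reaction energy in electronic energy between the separate, relaxed molecules of the two sides at ωB97M-V/def2-TZVP//B3LYP-D3(BJ)/def2-SVP in the gas phase on the substituted carbon at sulfur path, -54.8 kcal/mol, and that on the substituted carbon at carbon path, -54.0 kcal/mol, are about the same.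

One further comparison comes from the geometry calculations themselves: the barrier in electronic energy above the separated molecules at B3LYP-D3(BJ)/def2-SVP in the gas phase on the substituted carbon at carbon path, 5.7 kcal/mol, is higher than that on the substituted carbon at sulfur path, 4.2 kcal/mol.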